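Start with the groups at the reacting atoms, all on view in the drawing: `COC(=O)[N-:9][N+:5](C)=[CH2:3].C[CH:1]=[CH2:6]>>COC(=O)[N:9]1[N:5](C)[CH2:3][CH2:6][C@H:1]1C`. As drawn, from left to right, this step is a 1,3-dipolar cycloaddition of an azomethine imine to an alkene. The azomethine imine has a three-atom chain running C3, N5, N9. C3 is a bare methylene end, double-bonded to N5. N5 carries a methyl group and a formal positive charge. N9, bonded to N5, carries a formal negative charge and a methoxycarbonyl group, with the carbonyl carbon attached directly to N9. The alkene partner is propene. C6 is its methylene end, and C1, joined to C6 by the double bond, carries a methyl group and one hydrogen. The product is a neutral pyrazolidine, a saturated ring of five atoms with two nitrogens side by side. On the product side, C3-C6 forms, joining the methylene end of the azomethine imine to the methylene end of propene. N9-C1 forms as well and closes the ring. C3-N5 drops to a single bond, and C6-C1 drops to a single bond. The formal charges on N5 and N9 are gone. C1 now bears four different groups, namely N9, C6, methyl and hydrogen, and the product is drawn with one set configuration there. A reaction energy is the difference between the separate, relaxed molecules of the two sides; the energies are electronic, in the gas phase; the geometries come from B3LYP-D3(BJ)/def2-SVP and stay the same at both levels. The reaction energy of this step is -50.8 kcal/mol at B3LYP-D3(BJ)/def2-SVP, -52.6 kcal/mol at ωB97M-V/def2-TZVP: a shift of -1.8 kcal/mol. Among the 238 steps counted for this class, the shift has its median at -1.9 kcal/mol; -2.9 kcal/mol to -0.7 kcal/mol holds eight of ten; this step, one of those counted, lies inside that span. As to a further step of the class, its reaction energy at B3LYP-D3(BJ)/def2-SVP less 1.9 kcal/mol stands for the one at ωB97M-V/def2-TZVP; the margin is 1.2 kcal/mol, that span's farthest reach from its median; that margin is on the change of level alone. Worked on this step, -50.8 kcal/mol less 1.9 kcal/mol makes -52.7 kcal/mol, against -52.6 kcal/mol at ωB97M-V/def2-TZVP; the difference, 0.1 kcal/mol, is inside the margin.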